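`[H]/N=C\[CH:9](C)[CH:8](O)[C-:6]=[NH2+:3]>>[H]/N=C\[CH:9](C)/[C:6]([NH2:3])=[CH:8]\O`

As drawn, the reactant is a chain with an imine end, a methyl-bearing carbon, a carbon carrying a hydroxyl group, and a terminal carbon with a formal negative charge doubly bonded to a positively charged amino nitrogen. The product is an enol with an amino group on its inner alkene carbon. One bond forms, C9-C6, and one bond breaks, C9-C8.

In the order reactant end of the path, transition state, product end, the bonds that change have these Wiberg orders (IAO basis, at B3LYP-D3(BJ)/def2-SVP): C9-C6 0.01, 0.39, 0.96; C9-C8 0.95, 0.40, 0.00; C6-N3 1.71, 1.32, 1.05; C6-C8 1.02, 1.38, 1.77.

C9 is the methyl-bearing carbon next to the imine group, and it changes its partner from the hydroxyl-bearing carbon C8 to the neighbouring carbon C6. In the calculation, among the bonds that form or break the one furthest along at the transition state is C9-C8, which breaks, at 59% of its change in bond order; the one least far along is C9-C6, which forms, at 40%.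

The synchronicity at the transition state is 0.81: it is counted only over the bonds that form or break (C9-C6 and C9-C8), not over those that only change their order, and 1 would mean that all of them have gone through the same share of their change in bond order.

C9, C8 and C6 form a three-membered ring at the transition state, and the bond C6-N3 lies outside that ring.

Atom by atom, the IAO charge, at B3LYP-D3(BJ)/def2-SVP, in e at the reactant end of the path, the transition state, the product end: N3 -0.31, -0.44, -0.53; C6 -0.14, -0.16, 0.03; C9 -0.13, -0.10, -0.14; C8 0.10, 0.12, 0.04.

N3 is the nitrogen of the terminal amino group, drawn with a formal positive charge in the reactant and neutral in the product. It is attached to C6, one end of the bond C9-C6, and is one atom removed from the bond C9-C8. The computed charges show that among the labelled atoms N3 has become more negative by 0.13 e on the way to the transition state, more than any other.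

The larger part of the shift in charge on the labelled atoms takes place after the transition state.

For the passage of C9 from C8 to C6 the calculation finds a 38.3 kcal/mol barrier in electronic energy above the minimum at the reactant end of the path at ωB97M-V/def2-TZVP//B3LYP-D3(BJ)/def2-SVP in the gas phase.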